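The bonds to be made in `COC(=O)[N:8]=[N+:5]=[N-:4].Fc1ccccc1[C:3]#[CH:9]>>COC(=O)[n:8]1[n:5][n:4][c:3](-c2ccccc2F)[cH:9]1` are N8-C9 and N4-C3. N8 is the azide nitrogen that bears the methoxycarbonyl group, and N4 is the terminal nitrogen of the azide chain. C9 is the alkyne carbon that carries hydrogen, and C3 is the alkyne carbon attached to the fluorophenyl ring. No connection between atoms is drawn as broken: N8, N5 and N4 stay linked in their chain, and C3 stays linked to C9. The computed order of N5-N4 and of C9-C3 goes down from one end of the path to the other. Closing both new bonds joins the two ends of the chain to the two alkyne carbons, so the product holds a five-membered ring of N8, N5, N4, C3 and C9, with the methoxycarbonyl group on N8 and the fluorophenyl ring on C3. The step drawn here, read from left to right, is a 1,3-dipolar cycloaddition of an azide to an alkyne.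

The structures leave the energies open. How high is the saddle point above the two separated molecules, how large is the reaction energy, and how far do these numbers differ from one level of theory to another? The saddle point and the minima on both sides were optimised at B3LYP-D3(BJ)/def2-SVP, and each further level named below is a single point on those structures. Energies are given in electronic energy at B3LYP-D3(BJ)/def2-SVP in the gas phase and a barrier is counted from the separated molecules, unless something else is named. The optimised saddle point gives a barrier of 15.2 kcal/mol at B3LYP-D3(BJ)/def2-SVP in the gas phase, in electronic energy, above the separated molecules. Across the whole step, the two sides are separated by a reaction energy of -70.8 kcal/mol at B3LYP-D3(BJ)/def2-SVP in the gas phase, in electronic energy, between the separate, relaxed molecules of the two sides.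

The first single point changes the basis set alone. Here the saddle point comes out with a barrier of 14.2 kcal/mol at B3LYP-D3(BJ)/6-31G(d)//B3LYP-D3(BJ)/def2-SVP in the gas phase, in electronic energy, above the separated molecules. For the two sides, the result is a reaction energy of -72.6 kcal/mol at B3LYP-D3(BJ)/6-31G(d)//B3LYP-D3(BJ)/def2-SVP in the gas phase, in electronic energy, between the separate, relaxed molecules of the two sides. In electronic energy in the gas phase, the change from B3LYP-D3(BJ)/def2-SVP to B3LYP-D3(BJ)/6-31G(d)//B3LYP-D3(BJ)/def2-SVP moves the barrier, counted from the separated molecules, by 1.0 kcal/mol: the two values count as about the same.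

The second single point keeps the basis set of the optimisation and changes the functional. The saddle point then has a barrier of 15.2 kcal/mol at PBE0-D3(BJ)/def2-SVP//B3LYP-D3(BJ)/def2-SVP in the gas phase, in electronic energy, above the separated molecules. The two sides stand at a reaction energy of -79.6 kcal/mol at PBE0-D3(BJ)/def2-SVP//B3LYP-D3(BJ)/def2-SVP in the gas phase, in electronic energy, between the separate, relaxed molecules of the two sides. In electronic energy in the gas phase, the change from B3LYP-D3(BJ)/def2-SVP to PBE0-D3(BJ)/def2-SVP//B3LYP-D3(BJ)/def2-SVP moves the barrier, counted from the separated molecules, by 0.0 kcal/mol: the two values count as about the same.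

The last single point changes functional and basis set in one move. On the same structures the saddle point has a barrier of 21.8 kcal/mol at ωB97M-V/def2-TZVP//B3LYP-D3(BJ)/def2-SVP in the gas phase, in electronic energy, above the separated molecules. The two sides stand at a reaction energy of -69.4 kcal/mol at ωB97M-V/def2-TZVP//B3LYP-D3(BJ)/def2-SVP in the gas phase, in electronic energy, between the separate, relaxed molecules of the two sides. In electronic energy in the gas phase, the change from B3LYP-D3(BJ)/def2-SVP to ωB97M-V/def2-TZVP//B3LYP-D3(BJ)/def2-SVP raises the barrier, counted from the separated molecules, by 6.6 kcal/mol.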